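`C[N:7]([CH3:9])[C@@H:2](N)[CH:8]=O`

Bonds to make and break: C9-C8 forms, C2-C8 breaks, C9-N7 breaks, and C2-N7 rises to a double bond. The reaction as drawn: `C[N:7]([CH3:9])[C@@H:2](N)[CH:8]=O>>C/[N:7]=[CH:2]\N.O=[CH:8][CH3:9]`. Reading the reactant `C[N:7]([CH3:9])[C@@H:2](N)[CH:8]=O`, N7 carries two methyl groups, one of them C9, and is joined to C2. C2 carries N7, an amino group, a hydrogen and C8, and C8 is an aldehyde carbon with its oxygen. So C9 has to leave N7 and end up on C8, while C8 leaves C2 and takes its oxygen along. N7 keeps its second methyl group and C2 keeps its amino group, which gives `C/[N:7]=[CH:2]\N` on one side and the aldehyde `[CH3:9][CH:8]=O` on the other. C2 is a stereocentre in the reactant and stops being one in `C/[N:7]=[CH:2]\N`. One molecule goes in and two come out. The reacting atoms C9, C8, C2 and N7 form a ring of four atoms at the transition state.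

Conventions for these notes: the level is B3LYP-D3(BJ)/def2-SVP in the gas phase and the energies are given in electronic energy, unless something else is named; a barrier is counted from the minimum at the reactant end of the path. Also, the bond orders are of Wiberg's kind, in the IAO basis.

The atoms to watch along the path are C9, C8, N7 and C2. At 3% of the stretch of the path in which the bonds change the electronic energy at B3LYP-D3(BJ)/def2-SVP in the gas phase is 49.8 kcal/mol above the minimum at the reactant end of the path, with C9-C8 at 2.37 Å (bond order 0.05), C2-C8 at 1.49 Å (0.96), C9-N7 at 1.85 Å (0.89).

Where does the transition state lie? The transition state lies at 50% of the stretch of the path in which the bonds change. How high does it stand? The computed path has a barrier in electronic energy above the minimum at the reactant end of the path at B3LYP-D3(BJ)/def2-SVP in the gas phase that comes to 86.2 kcal/mol. Right beside it stands a barrier in electronic energy above the minimum at the reactant end of the path at ωB97M-V/def2-TZVP//B3LYP-D3(BJ)/def2-SVP in the gas phase that comes to 90.4 kcal/mol.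

How far have the bond changes come at that point? Judged by how far the bond changes have come at the transition state, 45% on average (under 40% early, over 60% late), the transition state is central; the per cent of the stretch says where it lies on the way, which is another measure. Where does C2-C8 stand there against C9-C8 and C9-N7? C9-C8 is further along than C2-C8 at the transition state, and C9-N7 is further along than C2-C8 at the transition state.

Do the bonds change together or one after the other? Along the path C9-C8 changes before C2-C8, and along the path C2-C8 lags behind C9-N7. The path has a single stage. And where along the stretch is each of the three bonds half changed? C9-C8 is half changed at 51% of the stretch of the path in which the bonds change, C2-C8 is half changed at 67% of that stretch, and C9-N7 is half changed at 41% of that stretch.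

Back to C9, C8 and C2 for the second look. At 97% of the stretch of the path in which the bonds change the electronic energy at B3LYP-D3(BJ)/def2-SVP in the gas phase is 23.7 kcal/mol above the minimum at the reactant end of the path, with C9-C8 at 1.55 Å (bond order 0.98), C2-C8 at 2.15 Å (0.12), C9-N7 at 2.42 Å (0.01). The point at 97% of that stretch is not the path's end: its energy stands 28.6 kcal/mol above the minimum at the product end of the path. The calculation finds a reaction energy of -4.9 kcal/mol in electronic energy between the minima at the two ends of the path at B3LYP-D3(BJ)/def2-SVP in the gas phase.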